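`[H]/N=[CH:9]\[C@H:1](O)[C:5](N)=[O:8]`

This case starts from an open-chain, uncharged molecule in which every reacting carbon carries a heteroatom. C1 is a stereocentre: it bears a hydroxyl group and a hydrogen, and it stands between two further carbons. One of these, C9, is the carbon of an imine; it bears a hydrogen and a double bond to a nitrogen that has a hydrogen of its own. The other, C5, is the carbon of a primary amide; it bears an amino group and a double bond to the oxygen O8. The step as drawn is `[H]/N=[CH:9]\[C@H:1](O)[C:5](N)=[O:8]>>[H]/N=[CH:9]\[O:8]/[C:5](N)=[CH:1]\O`. The steps of its class are taken from two public data sets and computed anew: those in which the same pattern of bonds between the same elements forms, breaks and changes in order.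

The account concerns four atoms: C1, C5, O8 and C9. C1-C9 breaks, and the imine group, with its hydrogen on carbon and its hydrogen on nitrogen, is lost from C1. C9-O8 forms, and the same imine group is now attached through its carbon to the amide oxygen. C5-O8 drops to a single bond. C1-C5 rises to a double bond. The hydroxyl group and the hydrogen on C1 stay where they are drawn, as does the amino group on C5, and no bond to hydrogen is made or broken. At the saddle point the reacting atoms form a ring of four atoms. What is new in the product is an oxygen bridge from C5 to C9 and a carbon-carbon double bond that carries the hydroxyl group at one end, with the amino group and the bridging oxygen at the other. The drawn product is open-chain and uncharged, an isomer of the reactant, and C1 is no longer a stereocentre.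

Counted from the minimum at the reactant end of the path: electronic energies, gas phase, geometries from B3LYP-D3(BJ)/def2-SVP throughout. Between B3LYP/def2-SVP and B3LYP-D3(BJ)/def2-SVP this step's barrier moves by +0.1 kcal/mol: from 76.5 kcal/mol to 76.6 kcal/mol. For that change the class's median is +0.3 kcal/mol over 241 steps computed alike; eight of ten lie between -0.4 kcal/mol and +0.7 kcal/mol; this step lies inside that span. A small median move, +0.3 kcal/mol: what counts on a next step of this class computed alike is the allowance, 0.7 kcal/mol around the barrier at B3LYP/def2-SVP with the median added: it held in eight of ten or more of these steps. On this step itself 76.5 kcal/mol with the median added gives 76.8 kcal/mol, 0.2 kcal/mol from the 76.6 kcal/mol at B3LYP-D3(BJ)/def2-SVP: within that allowance; with nothing added the two barriers lie 0.1 kcal/mol apart; this step is one of the 241 steps counted.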